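The forecaster could see two drawings and a list of the bonds that change; it could see no geometry, no energy and no charge. The starting material is `C/[C:8](O[CH:1](C)C)=[CH:6]\[NH2:5]`. In it an ether oxygen links C8 and C1. C1 carries two methyl groups and the hydrogen H1. C8 carries one methyl group and is drawn with a double bond to C6, and C6 bears the amino nitrogen N5 with its hydrogen H5. The products are `[H]/[N:5]=[CH:6]/[C:8]1(C)O[C:1]1(C)C` and `[H][H]`. To get there C1-H1 breaks and N5-H5 breaks, H1-H5 forms, and C1-C8 forms, so the oxygen ends up in a three-membered ring. On the drawing C8-C6 drops to a single bond and N5-C6 rises to a double bond.

The forecaster mistakenly reasoned that four bonds changing at once would leave the hydrogen transfer with no favourable orbital pathway, though a cyclic shift of this kind is formally allowed by orbital symmetry. It expected a further cost for building the small ring and for bending the ether oxygen into a small angle. It also thought that the delocalisation of the amino alkene would be given up along the way. On these counts the forecaster concluded that the barrier would be very high. The forecaster judged the reaction to be energy-consuming and pictured the two hydrogens having to approach each other across the developing ring. It therefore expected a late transition state, and it expected that the hydrogen molecule would be largely made there. The old bonds to hydrogen should, in the forecaster's view, be substantially stretched, N5-H5 among them.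

Now to the optimised saddle point, where the reacting atoms form a ring of six. The new bond between the two hydrogens comes out as H1-H5 measuring 1.05 Å at the transition state, against H1-H5 measuring 0.76 Å at the product end of the path. On this distance, the blind forecast of 0.95 Å for H1-H5 at the transition state was 0.10 Å too short, which counts as a hit. The bond from nitrogen to its hydrogen starts as N5-H5 measuring 1.02 Å at the reactant end of the path, and the saddle point has N5-H5 measuring 1.29 Å at the transition state. The forecast of 1.45 Å for N5-H5 was 0.16 Å too long. For the other two bonds the same structure shows C1-C8 measuring 1.81 Å and C1-H1 measuring 1.62 Å.

How far each bond has come is a matter of bond orders, and by bond order is meant the Wiberg bond order in the IAO basis, by charge the IAO charge, at B3LYP-D3(BJ)/def2-SVP. On that scale H1-H5 has covered 41% of the way to its product bond order at the transition state, and N5-H5 has covered 46% of the way to its product bond order. By this measure the hydrogen molecule is less fully made there than the forecaster expected. For the bonds at C1, C1-C8 has covered 50% of the way to its product bond order, while C1-H1 has covered 60% of the way to its product bond order. In the backbone the calculation finds a bond order of 1.34 for C8-C6 and a bond order of 1.43 for N5-C6. Over the set, on average the four forming and breaking bonds stand at 49% of their change in bond order. Regarding the place of the saddle point on the path, the blind forecast that the transition state would be late does not hold: the transition state is central. Along the path the bonds change in one stage.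

That leaves the height of the climb. A word on the convention: what follows is electronic energy at ωB97M-V/def2-TZVP on geometries from B3LYP-D3(BJ)/def2-SVP in the gas phase wherever nothing else is named, with each barrier counted from the minimum at the reactant end of the path. The products with the hydrogen molecule released correspond to a reaction energy in electronic energy between the minima at the two ends of the path at ωB97M-V/def2-TZVP//B3LYP-D3(BJ)/def2-SVP in the gas phase that comes to 29.5 kcal/mol. Across the three functionals used, on the geometries optimised at B3LYP-D3(BJ)/def2-SVP, the saddle point's and those of the minima on both sides, the barrier in electronic energy above the minimum at the reactant end of the path in the gas phase comes to 91.6 kcal/mol at B3LYP-D3(BJ)/def2-SVP, 94.8 kcal/mol at M06-2X/def2-TZVP and 94.5 kcal/mol at ωB97M-V/def2-TZVP. Against that figure, the blind forecast of 90.0 kcal/mol for the barrier in electronic energy above the minimum at the reactant end of the path at ωB97M-V/def2-TZVP//B3LYP-D3(BJ)/def2-SVP in the gas phase was 4.5 kcal/mol too low.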